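The first thought on seeing `C([C@]1(CC[C@H](CC1)N1CCC(CC1)c1ccc(cc1)F)c1ccccc1)[N:6](Cc1cc(C(F)(F)F)cc(c1)C(F)(F)F)CCC[CH2:7][Br:9]>>C1CC(CCN1[C@H]1CC[C@@](c2ccccc2)(C[N+:6]2(Cc3cc(cc(c3)C(F)(F)F)C(F)(F)F)CCC[CH2:7]2)CC1)c1ccc(cc1)F.[Br-:9]` concerns a nitrogen and a bromine-bearing carbon of one chain. As drawn, the step is a displacement of bromide by an amine of the same chain, which closes a ring. The forecaster reasoned that the lone pair of N6 would attack C7 from the back and expel bromide. It reasoned that two neutral centres would become a cation and an anion. The forecaster judged that the growing charge would find no relief in the gas phase.

Several smaller effects should then adjust the barrier. The forecaster thought the closure of a five-membered ring would help in entropy since only a few rotors would freeze. It expected the ring to force the angle at C7 away from linear, at some cost. The forecaster judged that the methylene link to the quaternary ring carbon and the benzyl group with its two trifluoromethyl groups would make N6 a weaker nucleophile. It expected the primary carbon C7 and a good leaving group to help. The forecaster concluded that charge separation in the gas phase would set the height of the barrier, even with the advantage of an intramolecular attack.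

For the geometry, the forecaster reasoned that bromide would have to be substantially ionized and that C7-Br9 should stretch well beyond its normal length. It expected N6-C7 to be fairly short at the transition state because the gas phase and the ring constraint would impose a late transition state.

The energies and structures were produced by OrbMol v2, a neural network potential. The zero is the minimum at the start of the path, with gas-phase free energy (298 K, 1 atm, low modes after Grimme). The energy balance of the step is a reaction energy of 11.9 kcal/mol between the path's two minima, the products lying together as an ion pair. For the ring closure the calculation finds a 34.0 kcal/mol barrier, and the blind guess of 24.0 kcal/mol for the barrier lay 10.0 kcal/mol too low. A single initial conformer underlies the barrier.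

Now the geometry. Bond orders are of Wiberg's kind, from GFN2-xTB. The two bonds are measured against a C7-Br9 distance of 1.95 Å at the path's reactant end and an N6-C7 distance of 1.51 Å at the product end of the path. The saddle point itself carries N6-C7 with a bond order of 0.36 at the transition state and C7-Br9 with a bond order of 0.52. The carbon-bromine bond stands at a C7-Br9 distance of 2.57 Å at the saddle; the forecast of 2.50 Å for C7-Br9 lay 0.07 Å too short. For the ring bond the computed structure shows N6-C7 at 1.99 Å at the saddle, and the guess of 2.05 Å for N6-C7 was 0.06 Å too long. The potential imitates ωB97M-V with def2-TZVPD. The uphill reaction energy belongs to the gas phase. A polar solvent stabilises the ammonium and bromide ions, and there such a ring closure runs downhill.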